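`CS[C:11](=[S:2])[O:5][C:10](C)(C)[CH2:1]CC#N`

Start with the drawing: `CS[C:11](=[S:2])[O:5][C:10](C)(CCC#N)[CH3:4]`. C10 is the carbon that carries the oxygen, and it is a tertiary centre: besides O5 it bears two methyl groups and a cyanoethyl chain. O5 leads on to C11, which has a double bond to S2 and a methylthio group on it. C1, the chain carbon next to C10, carries two hydrogens, and one further methylene group separates it from the cyano group.

That gives a fork with two branches. The methyl hydrogen path takes H4 from the methyl carbon C4: `CS[C:11](=[S:2])[O:5][C:10](C)(CCC#N)[CH3:4]>>CS[C:11]([SH:2])=[O:5].C[C:10](CCC#N)=[CH2:4]`. H4-S2 forms while H4-C4 and C10-O5 break, and C4-C10 gains double-bond character. The methylene hydrogen path takes H1 from C1: `CS[C:11](=[S:2])[O:5][C:10](C)(C)[CH2:1]CC#N>>CS[C:11]([SH:2])=[O:5].C[C:10](C)=[CH:1]CC#N`. Here H1-S2 forms, H1-C1 and C10-O5 break, and C1-C10 gains double-bond character. On both paths O5-C11 rises to a double bond and C11-S2 drops to a single bond. Both leave the same sulfur-bearing fragment, `CSC(=O)S`. The alkenes differ: `C=C(C)CCC#N` on the methyl hydrogen path and `CC(C)=CCC#N` on the methylene hydrogen path. The reacting atoms form a ring of six atoms at each transition state.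

The trisubstituted alkene should be the more stable product, and the forecaster reasoned that part of that gain would already be felt at the transition state. The cyano group should also make the methylene hydrogen slightly more acidic, and the forecaster argued that this would help a hydrogen moving to sulfur. The forecaster judged that bringing the chain into line would cost something against the two methyl groups, and it reasoned that this cost would be small. The forecaster expected that the methylene hydrogen path would have the lower barrier.

The setting, unless another is named: electronic energy, ωB97M-V/def2-TZVP//B3LYP-D3(BJ)/def2-SVP, the gas phase, with a barrier measured from the reactant at its lowest located minimum. The blind forecast that the methylene hydrogen path would have the lower barrier does not hold: the barrier in electronic energy above the reactant at its lowest located minimum at ωB97M-V/def2-TZVP//B3LYP-D3(BJ)/def2-SVP in the gas phase on the methyl hydrogen path, 34.7 kcal/mol, and that on the methylene hydrogen path, 33.9 kcal/mol, are about the same.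

Now the transition states themselves. By bond order is meant the Wiberg bond order in the IAO basis, at B3LYP-D3(BJ)/def2-SVP. The methyl hydrogen path has lengths of 1.89 Å for H4-S2 and 1.22 Å for H4-C4 and 2.31 Å for C10-O5 at the transition state of the methyl hydrogen path. The methylene hydrogen path has lengths of 1.89 Å for H1-S2 and 1.20 Å for H1-C1 and 2.20 Å for C10-O5 at the transition state of the methylene hydrogen path. The transition state is central in both paths.

Set side by side, the barrier in electronic energy above the reactant at its lowest located minimum at ωB97M-V/def2-TZVP//B3LYP-D3(BJ)/def2-SVP in the gas phase of the methylene hydrogen path and that of the methyl hydrogen path lie 0.8 kcal/mol apart, which counts as about the same. The methylene hydrogen path and the methyl hydrogen path lie too close to name a winner.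

What differs between the two saddle points? The carbon-oxygen bond is the place to look: C10-O5 at the transition state of the methylene hydrogen path, 2.20 Å, is shorter than that bond at the transition state of the methyl hydrogen path, 2.31 Å. Bond by bond, at the transition state of the methyl hydrogen path, C10-O5 is further along than H4-S2, and at the transition state of the methyl hydrogen path, H4-C4 is less advanced than C10-O5. On the other branch, at the transition state of the methylene hydrogen path, H1-S2 is less advanced than C10-O5, and at the transition state of the methylene hydrogen path, C10-O5 is further along than H1-C1. As for the moving hydrogen there, at the transition state of the methylene hydrogen path, H1-C1 and H1-S2 are about equally far along. Across the set of changing bonds, the two paths are about the same in the mean share of their change in bond order that the three forming and breaking bonds have made and the synchronicity, all at the transition state.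

On the product side, the reaction energy in electronic energy between the separate, relaxed molecules of the two sides at ωB97M-V/def2-TZVP//B3LYP-D3(BJ)/def2-SVP in the gas phase on the methyl hydrogen path, 12.7 kcal/mol, and that on the methylene hydrogen path, 12.1 kcal/mol, are about the same. The method used for the geometries gives its own pair of barriers: the barrier in electronic energy above the reactant at its lowest located minimum at B3LYP-D3(BJ)/def2-SVP in the gas phase on the methyl hydrogen path, 28.9 kcal/mol, and that on the methylene hydrogen path, 28.7 kcal/mol, are about the same.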